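What can be read off the drawings before any energy is asked for? In `Clc1ccccc1[C:9]#[N+:6][O-:1]` the carbon C9 carries an aryl ring with a chlorine next to the point of attachment, and N6 links C9 to the terminal oxygen O1, which bears the formal negative charge. In `C[C:8]1=[CH:3]C1` the double bond lies inside a three-membered ring; C8 carries a methyl group and C3 only a hydrogen. The product `C[C@@:8]12C[C@@H:3]1[C:9](c1ccccc1Cl)=[N:6][O:1]2` has a five-membered ring that shares the C3-C8 edge with the three-membered one. Two bonds form, C9-C3 and O1-C8, and at the transition state the reacting atoms make a ring of five atoms.

How high should the climb be? The forecaster reasoned that the double bond of the small ring is a very willing partner for the dipole. It thought that this bond has a high-lying occupied orbital and is already bent toward the shape needed at the saddle point. The forecaster judged that the chlorinated aryl group on C9 would add only slightly to the barrier. How much energy should be set free? The forecaster argued that two sigma bonds replace two pi bonds, and that saturating the small ring's double bond should add further to the release.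

A number means nothing until its convention is fixed: energies are given in electronic energy at ωB97M-V/def2-TZVP//B3LYP-D3(BJ)/def2-SVP in the gas phase, unless something else is named, and a barrier is counted from the separated molecules. For this saddle point the calculation finds a barrier in electronic energy above the separated molecules at ωB97M-V/def2-TZVP//B3LYP-D3(BJ)/def2-SVP in the gas phase that comes to 10.0 kcal/mol. On the height of the climb, the blind forecast of 8.0 kcal/mol for the barrier in electronic energy above the separated molecules at ωB97M-V/def2-TZVP//B3LYP-D3(BJ)/def2-SVP in the gas phase was 2.0 kcal/mol too low, which counts as a hit. The other side of the step comes out as a -74.5 kcal/mol reaction energy in electronic energy between the separate, relaxed molecules of the two sides at ωB97M-V/def2-TZVP//B3LYP-D3(BJ)/def2-SVP in the gas phase. The blind forecast of -62.0 kcal/mol for the reaction energy in electronic energy between the separate, relaxed molecules of the two sides at ωB97M-V/def2-TZVP//B3LYP-D3(BJ)/def2-SVP in the gas phase was 12.5 kcal/mol too high.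

What does the same saddle point give at other levels? Side by side, on the geometries optimised at B3LYP-D3(BJ)/def2-SVP, the saddle point's and those of the minima on both sides, the barrier in electronic energy above the separated molecules in the gas phase comes to 6.1 kcal/mol at B3LYP-D3(BJ)/def2-SVP, 11.7 kcal/mol at B3LYP/6-31G(d), 12.7 kcal/mol at M06-2X/def2-TZVP and 10.0 kcal/mol at ωB97M-V/def2-TZVP. Against the geometry's own level, going from B3LYP-D3(BJ)/def2-SVP to B3LYP/6-31G(d)//B3LYP-D3(BJ)/def2-SVP, in electronic energy in the gas phase, raises the barrier, counted from the separated molecules, by 5.6 kcal/mol. Likewise, going from B3LYP-D3(BJ)/def2-SVP to M06-2X/def2-TZVP//B3LYP-D3(BJ)/def2-SVP, in electronic energy in the gas phase, raises the barrier, counted from the separated molecules, by 6.6 kcal/mol.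

What does a surrounding medium do? For acetonitrile, going from the gas phase to a conductor-like polarizable continuum model of acetonitrile at B3LYP-D3(BJ)/def2-SVP, in electronic energy, raises the barrier, counted from the separated molecules, by 1.4 kcal/mol, and going from the gas phase to the SMD (solvation model based on density) continuum model of acetonitrile at B3LYP-D3(BJ)/def2-SVP, in electronic energy, raises the barrier, counted from the separated molecules, by 1.9 kcal/mol. For toluene, going from the gas phase to a conductor-like polarizable continuum model of toluene at B3LYP-D3(BJ)/def2-SVP, in electronic energy, moves the barrier, counted from the separated molecules, by 0.8 kcal/mol, which counts as about the same. With the second model of that medium, going from the gas phase to the SMD (solvation model based on density) continuum model of toluene at B3LYP-D3(BJ)/def2-SVP, in electronic energy, raises the barrier, counted from the separated molecules, by 2.0 kcal/mol.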